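`C/[N:9]=[N+:5](\C)[N-:7]C(=O)C(F)(F)F.c1cncc([C:4]#[CH:8])c1`

Start with the ring of five reacting atoms at the saddle point, N9, N5, N7, C4 and C8, and with the reaction that brings them there: `C/[N:9]=[N+:5](\C)[N-:7]C(=O)C(F)(F)F.c1cncc([C:4]#[CH:8])c1>>C[N:9]1[N:5](C)[N:7](C(=O)C(F)(F)F)[C:4](c2cccnc2)=[CH:8]1`.

As drawn, from left to right, this step is a 1,3-dipolar cycloaddition of an azimine to an alkyne.

What can you read off the drawing? On the left, `C/[N:9]=[N+:5](\C)[N-:7]C(=O)C(F)(F)F` is an open chain of three nitrogens. N9 carries a methyl group, N5 carries a methyl group and the formal positive charge, and N7 carries the formal negative charge and the trifluoroacetyl group. Its partner, `[CH:8]#[C:4]c1cccnc1`, has a terminal triple bond, with the pyridine ring on C4 and a hydrogen on C8. Which bonds are new? N9-C8 forms, and N7-C4 forms. N9-N5 drops to a single bond. C8-C4 is drawn as a triple bond on the left and as a double bond on the right. The product holds a five-membered ring.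

Where was the saddle point located? It and the minima on both sides were optimised at B3LYP-D3(BJ)/def2-SVP in the gas phase, and each of the remaining levels is a single point on those geometries. Two questions are open for you now. How high is the barrier at each level? And how far does each number stand from that of the geometry's own level?

Barriers are counted from the separated molecules; unless something else is named they are given in electronic energy, in the gas phase, at B3LYP-D3(BJ)/def2-SVP.

You begin at the geometry's own level, with a barrier in electronic energy above the separated molecules at B3LYP-D3(BJ)/def2-SVP in the gas phase that comes to 4.9 kcal/mol. Change the basis set, and the calculation has a barrier in electronic energy above the separated molecules at B3LYP-D3(BJ)/6-31G(d)//B3LYP-D3(BJ)/def2-SVP in the gas phase that comes to 4.1 kcal/mol. A third basis set brings a barrier in electronic energy above the separated molecules at B3LYP-D3(BJ)/def2-TZVP//B3LYP-D3(BJ)/def2-SVP in the gas phase that comes to 11.5 kcal/mol. A change of functional then brings a barrier in electronic energy above the separated molecules at PBE0-D3(BJ)/def2-SVP//B3LYP-D3(BJ)/def2-SVP in the gas phase that comes to 4.2 kcal/mol. Next comes a barrier in electronic energy above the separated molecules at M06-2X/6-311+G(d,p)//B3LYP-D3(BJ)/def2-SVP in the gas phase that comes to 11.7 kcal/mol. The series closes with a barrier in electronic energy above the separated molecules at ωB97X-D/def2-TZVP//B3LYP-D3(BJ)/def2-SVP in the gas phase that comes to 14.8 kcal/mol.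

Now the reaction energies, in the same order. The geometry's own level brings a reaction energy in electronic energy between the separate, relaxed molecules of the two sides at B3LYP-D3(BJ)/def2-SVP in the gas phase that comes to -64.3 kcal/mol. Beside it stands a reaction energy in electronic energy between the separate, relaxed molecules of the two sides at B3LYP-D3(BJ)/6-31G(d)//B3LYP-D3(BJ)/def2-SVP in the gas phase that comes to -63.3 kcal/mol. The third basis set brings a reaction energy in electronic energy between the separate, relaxed molecules of the two sides at B3LYP-D3(BJ)/def2-TZVP//B3LYP-D3(BJ)/def2-SVP in the gas phase that comes to -52.7 kcal/mol. The change of functional brings a reaction energy in electronic energy between the separate, relaxed molecules of the two sides at PBE0-D3(BJ)/def2-SVP//B3LYP-D3(BJ)/def2-SVP in the gas phase that comes to -72.3 kcal/mol. Next comes a reaction energy in electronic energy between the separate, relaxed molecules of the two sides at M06-2X/6-311+G(d,p)//B3LYP-D3(BJ)/def2-SVP in the gas phase that comes to -60.9 kcal/mol. Closing this series is a reaction energy in electronic energy between the separate, relaxed molecules of the two sides at ωB97X-D/def2-TZVP//B3LYP-D3(BJ)/def2-SVP in the gas phase that comes to -59.4 kcal/mol.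

How far, then, does each barrier stand from the geometry's own level? Take the basis sets again. Set against B3LYP-D3(BJ)/def2-SVP, B3LYP-D3(BJ)/6-31G(d)//B3LYP-D3(BJ)/def2-SVP moves the barrier, counted from the separated molecules, by 0.8 kcal/mol, which counts as about the same, both in electronic energy in the gas phase. For the third basis set, set against B3LYP-D3(BJ)/def2-SVP, B3LYP-D3(BJ)/def2-TZVP//B3LYP-D3(BJ)/def2-SVP raises the barrier, counted from the separated molecules, by 6.5 kcal/mol, both in electronic energy in the gas phase. Turn to the change of functional: set against B3LYP-D3(BJ)/def2-SVP, PBE0-D3(BJ)/def2-SVP//B3LYP-D3(BJ)/def2-SVP moves the barrier, counted from the separated molecules, by 0.7 kcal/mol, which counts as about the same, both in electronic energy in the gas phase. Next, set against B3LYP-D3(BJ)/def2-SVP, M06-2X/6-311+G(d,p)//B3LYP-D3(BJ)/def2-SVP raises the barrier, counted from the separated molecules, by 6.8 kcal/mol, both in electronic energy in the gas phase. Finally, set against B3LYP-D3(BJ)/def2-SVP, ωB97X-D/def2-TZVP//B3LYP-D3(BJ)/def2-SVP raises the barrier, counted from the separated molecules, by 9.9 kcal/mol, both in electronic energy in the gas phase.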